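Let us take this case slowly, and start with what the drawing alone tells you. One partner is `N#C[C:2]#[N+:4][O-:6]`: a carbon, C2, triply bonded to a positively charged nitrogen, N4, which carries the negatively charged oxygen O6. C2 also bears a cyano group. The other partner is `N#C[C:1]1=[CH:7]CCC1`, a carbocycle of five atoms with one double bond, C7-C1. Look at what sits on the two alkene carbons. C1 carries a cyano group and two ring neighbours; C7 carries a hydrogen. You have a cyano group on each partner, each attached directly to a reacting carbon.

Now the product, `N#C[C:2]1=[N:4][O:6][C@@:1]2(C#N)CCC[C@@H:7]12`. What has been made? C2-C7 forms and O6-C1 forms. These are the two new bonds, and they close a second ring onto the carbocycle. C2-N4 drops to a double bond, and C7-C1 drops to a single bond. The oxygen ends up on the carbon that holds the cyano group, and C2 ends up on the carbon that holds the hydrogen. At the transition state the reacting atoms C2, N4, O6, C1 and C7 form a ring of five atoms.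

That leaves you with questions the drawing cannot answer. How high is the climb? Where on the path does the transition state lie? Do the two new bonds change together, or one after the other?

Two conventions are needed for what comes next. Throughout, energies are given in electronic energy at B3LYP-D3(BJ)/def2-SVP in the gas phase, unless something else is named, and a barrier is counted from the complex of the two partners. And by bond order is meant the Wiberg bond order in the IAO basis, by charge the IAO charge.

Now walk the path from the reactant end. Where do you look? At the two gaps that have to close, from C2 to C7 and from O6 to C1, and at the energy that goes with them. In the calculation, at 24% of the stretch of the path in which the bonds change the electronic energy at B3LYP-D3(BJ)/def2-SVP in the gas phase is 14.4 kcal/mol above the complex of the two partners, with C2-C7 at 2.20 Å (bond order 0.28), O6-C1 at 2.47 Å (0.15). How does that compare with the position of the saddle point itself? The computed path says that the transition state lies at 26% of the stretch of the path in which the bonds change. What does that position mean in terms of the bond changes? Here judged by how far the bond changes have come, the transition state is early.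

How high is the climb, then? For the path's own geometry level the calculation gives a barrier in electronic energy above the complex of the two partners at B3LYP-D3(BJ)/def2-SVP in the gas phase that comes to 14.4 kcal/mol. On the same geometries, the second method yields a barrier in electronic energy above the complex of the two partners at ωB97M-V/def2-TZVP//B3LYP-D3(BJ)/def2-SVP in the gas phase that comes to 16.7 kcal/mol.

Next comes the question of sequence. You have two new bonds, one between two carbons and one from oxygen to carbon. Which of them moves first? As for the sequence, along the path C2-C7 changes before O6-C1. Can you put a place on the path to each? Yes: C2-C7 reaches half of its change at 37% of the stretch of the path in which the bonds change, and O6-C1 reaches half of its change at 58% of that stretch. Is there a pause between them, a separate second act? Computed bond orders show that along the path the bonds change in one stage.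

Finally, go to the far end of the stretch and look at the same two contacts again, now as bonds of the new ring. There, at 100% of the stretch of the path in which the bonds change the electronic energy at B3LYP-D3(BJ)/def2-SVP in the gas phase is 28.8 kcal/mol below the complex of the two partners, with C2-C7 at 1.53 Å (bond order 0.96), O6-C1 at 1.61 Å (0.80).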